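A sceptic starts with the drawing and trusts nothing else yet: `F/C=C/[CH:4]=[CH:6]\[CH:8]=[C:1](\Cl)[CH3:7]>>F/C=C/[CH2:4]/[CH:6]=[CH:8]\[C:1](Cl)=[CH2:7]`. What sits at the reacting atoms? C7 is a methyl carbon, and H7 is one of its three hydrogens. Its neighbour C1 carries the chlorine. C4 stands at the other end of the chain C1, C8, C6, C4, and it carries a vinyl group with fluorine at its outer end. H7 leaves C7 for C4: the H7-C7 bond breaks and the H7-C4 bond forms. Between those two atoms the drawing rearranges the chain. C7-C1 rises to a double bond, C1-C8 drops to a single bond, C8-C6 rises to a double bond, and C6-C4 drops to a single bond.

The step drawn here, read from left to right, is a [1,5]-sigmatropic hydrogen shift.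

What has to be known next? How high does this step stand, in which kind of energy, and counted from where? Each of these questions needs its own answer before anyone can speak of the barrier. Energies are given in electronic energy at ωB97M-V/def2-TZVP//B3LYP-D3(BJ)/def2-SVP in the gas phase, unless something else is named, and a barrier is counted from the reactant at its lowest located minimum. The saddle point of this shift has a barrier of 45.2 kcal/mol in electronic energy above the reactant at its lowest located minimum at ωB97M-V/def2-TZVP//B3LYP-D3(BJ)/def2-SVP in the gas phase.

That figure treats the nuclei as still, so what happens once the vibrations enter? The next entry is a barrier of 42.0 kcal/mol in electronic energy with zero-point energy above the reactant at its lowest located minimum at ωB97M-V/def2-TZVP//B3LYP-D3(BJ)/def2-SVP in the gas phase. And with the thermal terms? The same saddle point then has a barrier of 41.3 kcal/mol in enthalpy above the reactant at its lowest located minimum at ωB97M-V/def2-TZVP//B3LYP-D3(BJ)/def2-SVP in the gas phase.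

The quantity that enters a rate is the cost of carrying the starting species to the transition state at a given temperature and pressure, with heat and disorder both counted. The harmonic treatment yields a barrier of 43.1 kcal/mol in free energy (harmonic, 1 atm) above the reactant at its lowest located minimum at ωB97M-V/def2-TZVP//B3LYP-D3(BJ)/def2-SVP in the gas phase. How much rests on the softest vibrations? The calculation, with those modes handled differently, has a barrier of 43.0 kcal/mol in free energy (low modes after Grimme, 1 atm) above the reactant at its lowest located minimum at ωB97M-V/def2-TZVP//B3LYP-D3(BJ)/def2-SVP in the gas phase.

Which standard state is meant? The harmonic treatment comes to a barrier of 43.1 kcal/mol in free energy (harmonic, 1 M) above the reactant at its lowest located minimum at ωB97M-V/def2-TZVP//B3LYP-D3(BJ)/def2-SVP in the gas phase. The treatment after Grimme comes to a barrier of 43.0 kcal/mol in free energy (low modes after Grimme, 1 M) above the reactant at its lowest located minimum at ωB97M-V/def2-TZVP//B3LYP-D3(BJ)/def2-SVP in the gas phase.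

One question about the barrier remains: where does the count begin? The end of the path on the reactant side is a minimum of its own, and from there the saddle point stands at a barrier of 40.1 kcal/mol in electronic energy above the minimum at the reactant end of the path at ωB97M-V/def2-TZVP//B3LYP-D3(BJ)/def2-SVP in the gas phase.

And where does the step lead? The step has a 5.6 kcal/mol reaction energy in electronic energy between the minima at the two ends of the path at B3LYP-D3(BJ)/def2-SVP in the gas phase. The shift also has a 3.0 kcal/mol reaction energy in electronic energy between the minima at the two ends of the path at ωB97M-V/def2-TZVP//B3LYP-D3(BJ)/def2-SVP in the gas phase.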